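The discussion opens at the reactant end of the path, with every bond of the two partners as drawn: `C=CC[N:1]=[N+:3]=[N-:8].CS(=O)(=O)[C:2](C)=[CH2:7]>>C=CC[N:1]1[N:3]=[N:8][C@:2](C)(S(C)(=O)=O)[CH2:7]1`. The azide carries its allyl group on N1; N3 stands between N1 and the terminal N8, and as drawn N3 bears the formal positive charge and N8 the formal negative one. The alkene has two different ends: C2 carries a methyl group and a methylsulfonyl group, and C7 is a methylene end.

As drawn, from left to right, this step is a 1,3-dipolar cycloaddition of an azide to an alkene.

The drawing asks for two new bonds, and neither partner gives up an atom. N1-C7 forms at one end and N8-C2 forms at the other, so a ring closes: the product as drawn holds a five-membered ring of N1, N3, N8, C2 and C7. Within that ring, N1-N3 drops to a single bond and C7-C2 drops to a single bond, while N3 and N8 are drawn double-bonded on both sides of the arrow. In the product, C2 is bonded to N8, C7, the methyl group and the sulfur of the methylsulfonyl group. The carbon-carbon double bond of the allyl group is drawn alike on both sides.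

To follow the path in energy, the level is B3LYP-D3(BJ)/def2-SVP in the gas phase, the energies are given in electronic energy and a barrier is counted from the complex of the two partners, unless something else is named. To follow the bonds, the bond orders are of Wiberg's kind, in the IAO basis.

The atoms to watch are N1 and C7 at one end of the alkene, and N8 and C2 at the other. 3% of the way along the stretch of the path in which the bonds change, the electronic energy at B3LYP-D3(BJ)/def2-SVP in the gas phase lies 8.0 kcal/mol above the complex of the two partners; N1-C7 measures 2.48 Å (bond order 0.07), N8-C2 measures 2.69 Å (0.05).

Where does the transition state lie? 43% of the stretch of the path in which the bonds change lies before the transition state. How high does that saddle point stand? The computed path has a barrier of 15.8 kcal/mol at B3LYP-D3(BJ)/def2-SVP in the gas phase, in electronic energy, above the complex of the two partners. Beside it stands a barrier of 20.8 kcal/mol at ωB97M-V/def2-TZVP//B3LYP-D3(BJ)/def2-SVP in the gas phase, in electronic energy, above the complex of the two partners. On the scale from early to late, where does this transition state belong? Early or late is judged here by the bond orders: on average the two forming bonds have come 33% of their way at the transition state (early under 40%, late over 60%), which makes it early; the place on the way, in per cent of the stretch, is a second measure. Along the path the bonds change in one stage.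

Beyond the saddle point, the bonds to read are again N1-C7 and N8-C2. 96% of the way along the stretch of the path in which the bonds change, the electronic energy at B3LYP-D3(BJ)/def2-SVP in the gas phase lies 17.5 kcal/mol below the complex of the two partners; N1-C7 measures 1.54 Å (bond order 0.93), N8-C2 measures 1.64 Å (0.90). The path goes on beyond the point at 96% of that stretch: the energy there is still 9.9 kcal/mol above the minimum at the product end of the path. For the step as a whole, the calculation gives a -27.4 kcal/mol reaction energy at B3LYP-D3(BJ)/def2-SVP in the gas phase, in electronic energy, between the minima at the two ends of the path.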